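Start with what the drawing shows. In `O=[N+]([O-])/[CH:6]=[CH:1]/[CH:4]=[CH2:8]` a nitro group sits on C6, one terminus of a four-carbon chain that runs C6, C1, C4, C8, and the other terminus, C8, is a plain methylene end. In `N#CCOC(=O)[CH:5]=[CH2:2]` the ester group, which carries a cyanomethyl residue, sits on C5, and C2 is a methylene end.

Which bonds must change? C8-C5 forms and C6-C2 forms. C4-C1 rises to a double bond, while C8-C4, C1-C6 and C5-C2 each drop to a single bond. The reacting atoms form a ring of six atoms at the saddle point, which is endo and has the ester carbonyl group s-cis to the C5-C2 double bond, and the product is `N#CCOC(=O)[C@H]1CC=C[C@@H]([N+](=O)[O-])C1`.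

How high would one put the barrier from the structures alone? The forecaster reasoned that the nitro group and the ester group each pull electron density out of their own partner. It reasoned that neither partner would then have a raised frontier orbital to donate, so the barrier should lie above that of an unsubstituted diene with an acrylate. For the reaction energy, the forecaster thought that trading two pi bonds for two sigma bonds should release much energy. It expected the lost conjugation between nitro group and diene to trim that release.

A convention comes before any energy: unless something else is named, an energy here is an electronic energy at ωB97M-V/def2-TZVP on geometries from B3LYP-D3(BJ)/def2-SVP in the gas phase, and a barrier is counted from the separated molecules. For this saddle point the calculation finds a barrier of 14.1 kcal/mol in electronic energy above the separated molecules at ωB97M-V/def2-TZVP//B3LYP-D3(BJ)/def2-SVP in the gas phase. The blind forecast of 22.0 kcal/mol for the barrier in electronic energy above the separated molecules at ωB97M-V/def2-TZVP//B3LYP-D3(BJ)/def2-SVP in the gas phase was 7.9 kcal/mol too high. On the energy of the whole step, the blind forecast of -33.0 kcal/mol for the reaction energy in electronic energy between the separate, relaxed molecules of the two sides at ωB97M-V/def2-TZVP//B3LYP-D3(BJ)/def2-SVP in the gas phase was 14.2 kcal/mol too high.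

What happens when the kind of energy is changed? Zero-point energy is the vibrational energy that a molecule keeps even in its ground vibrational state. With it included, the same saddle point has a barrier of 16.1 kcal/mol in electronic energy with zero-point energy above the separated molecules at ωB97M-V/def2-TZVP//B3LYP-D3(BJ)/def2-SVP in the gas phase. The enthalpy version is a barrier of 15.2 kcal/mol in enthalpy above the separated molecules at ωB97M-V/def2-TZVP//B3LYP-D3(BJ)/def2-SVP in the gas phase. Next comes a barrier of 30.2 kcal/mol in free energy (harmonic, 1 atm) above the separated molecules at ωB97M-V/def2-TZVP//B3LYP-D3(BJ)/def2-SVP in the gas phase. Treating the low modes differently yields a barrier of 30.8 kcal/mol in free energy (low modes after Grimme, 1 atm) above the separated molecules at ωB97M-V/def2-TZVP//B3LYP-D3(BJ)/def2-SVP in the gas phase. At the other standard state one obtains a barrier of 28.9 kcal/mol in free energy (low modes after Grimme, 1 M) above the separated molecules at ωB97M-V/def2-TZVP//B3LYP-D3(BJ)/def2-SVP in the gas phase.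

What do other levels say on the same geometries? Side by side, keeping the structures of the saddle point and of the minima on both sides as B3LYP-D3(BJ)/def2-SVP gave them, the barrier in electronic energy above the separated molecules in the gas phase is 7.2 kcal/mol at B3LYP-D3(BJ)/def2-SVP, 11.1 kcal/mol at M06-2X/6-311+G(d,p), 9.3 kcal/mol at M06-2X/6-31G(d), 9.1 kcal/mol at PBE0-D3(BJ)/def2-TZVP and 14.1 kcal/mol at ωB97M-V/def2-TZVP.

Finally the medium. For acetonitrile, going from the gas phase to a conductor-like polarizable continuum model of acetonitrile at B3LYP-D3(BJ)/def2-SVP, in electronic energy, raises the barrier, counted from the separated molecules, by 1.5 kcal/mol, and going from the gas phase to the SMD (solvation model based on density) continuum model of acetonitrile at B3LYP-D3(BJ)/def2-SVP, in electronic energy, moves the barrier, counted from the separated molecules, by 0.7 kcal/mol, which counts as about the same. For toluene, going from the gas phase to the SMD (solvation model based on density) continuum model of toluene at B3LYP-D3(BJ)/def2-SVP, in electronic energy, moves the barrier, counted from the separated molecules, by 1.0 kcal/mol, which counts as about the same.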